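Start with what the forecaster had in front of it. What could it see? The structures, the bonds that change, the level of theory and the medium. What could it not see? Any number from the calculation: no energy, no length, no bond order. Here is the step as drawn: `COc1ccc(/[C:2](=[N:7]\C)[N:4]=[N+:3]=[N-:9])cc1>>COc1ccc(-[c:2]2[n:7](C)[n:9][n:3][n:4]2)cc1`.

The step drawn here, read from left to right, is an azide-tetrazole ring closure.

Read the left-hand side with care. C2 carries the para-methoxyphenyl ring and is double-bonded to N7. N7 carries a methyl group. The azide chain hangs on C2 through N4 and runs on through N3 to N9. On the right-hand side N9 is bonded to N7. The drawn product holds a five-membered ring of one carbon and four nitrogens. One bond forms, N7-N9, and none breaks.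

What would you reason from here? The forecaster pictured the lone pair of N7 swinging onto N9. It reasoned that the azide chain would have to bend to let that happen. The forecaster assumed that the reactant must take up a conformation with the azide chain syn to that lone pair. It argued that N9 would be only weakly electrophilic. The forecaster reasoned that the para-methoxyphenyl group would donate into the imidoyl system and that it should nudge the barrier up slightly. It judged that the methyl group on N7 would matter little. The forecaster inferred a definite barrier from these points. It pictured the new bond as long compared with its final value and as clearly shorter than the separation in the reactant. The forecaster reasoned that the transition state would lie roughly midway along the approach, with the azide partly bent. It guessed a central transition state and a definite length for N7-N9 to go with it.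

Now the calculation takes over. The path runs in one stage. Unless something else is named, an energy here is an electronic energy with zero-point energy at ωB97M-V/def2-TZVP on geometries from B3LYP-D3(BJ)/def2-SVP in the gas phase, and a barrier is counted from the minimum at the reactant end of the path.

How high is the climb? The calculation gives a 13.2 kcal/mol barrier in electronic energy with zero-point energy above the minimum at the reactant end of the path at ωB97M-V/def2-TZVP//B3LYP-D3(BJ)/def2-SVP in the gas phase. The blind forecast of 19.0 kcal/mol for the barrier in electronic energy with zero-point energy above the minimum at the reactant end of the path at ωB97M-V/def2-TZVP//B3LYP-D3(BJ)/def2-SVP in the gas phase lies 5.8 kcal/mol over the calculated value. For the step as a whole you get a -22.0 kcal/mol reaction energy in electronic energy with zero-point energy between the minima at the two ends of the path at ωB97M-V/def2-TZVP//B3LYP-D3(BJ)/def2-SVP in the gas phase.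

Where does the new bond finish? You find N7-N9 at 1.35 Å at the product end of the path. Step back along the path and the optimised structure has N7-N9 at 2.20 Å at the transition state. The forecast of 2.05 Å for N7-N9 is 0.15 Å shorter than the calculated value and counts as a hit.

How far have the bonds come at the saddle point? By bond order is meant the Wiberg bond order in the IAO basis, by charge the IAO charge, at B3LYP-D3(BJ)/def2-SVP. The new bond shows a bond order of 0.31 for N7-N9 at the transition state, and N7-N9 has covered 23% of the way to its product bond order. Around the ring you read a bond order of 1.07 for C2-N4, a bond order of 1.73 for N7-C2 and a bond order of 2.20 for N3-N9.

And the charges on the two atoms that join? The calculation has -0.33 e on N7 at the reactant end of the path and -0.26 e on N7 at the transition state. At the other atom stand -0.14 e on N9 at the reactant end of the path and -0.09 e on N9 at the transition state.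

That leaves the look of the saddle point as a whole. The blind forecast that the transition state would be central does not hold: this is an early transition state.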